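Which atoms change partners when this ring gives up carbon monoxide?

Read the groups off the drawing: `C[N:9]1[C:2](=[O:1])[C:8](=[O:5])[CH:10]=[C:4]1Br>>C/[N:9]=[C:4](\Br)[CH:10]=[C:8]=[O:5].[C-:2]#[O+:1]`. As drawn, from left to right, this step is a loss of carbon monoxide from a pyrrole-2,3-dione to an imidoylketene.

The reactant is a five-membered ring of one nitrogen and four carbons. A methyl group sits on N9, whose ring neighbours are C2 and C4. C2 carries O1 and C8 carries O5, each as a carbonyl oxygen, and C2 and C8 are bonded to each other. C10 bears a hydrogen and a double bond to C4, and C4 bears bromine. The product side has two molecules: the open-chain imidoylketene, with the chain N9, C4, C10, C8, O5, and carbon monoxide, made of C2 and O1. N9-C2 and C2-C8 break. No pair of atoms is newly bonded. N9-C4 rises to a double bond, C10-C4 drops to a single bond, and C8-C10 rises to a double bond. C2-O1 is drawn double in the reactant and triple in carbon monoxide.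

The comparison is of electronic energies in the gas phase; each reaction energy is taken between the separate, relaxed molecules of the two sides; the two levels differ in how the energy is computed, not in the structures: the geometries are those of B3LYP-D3(BJ)/def2-SVP. For this step the calculation gives a reaction energy of 30.8 kcal/mol at B3LYP-D3(BJ)/def2-SVP and of 22.0 kcal/mol at B3LYP-D3(BJ)/def2-TZVP, a shift of -8.8 kcal/mol. For this class (226 counted steps), the shift has a median of -9.1 kcal/mol, eight of ten from -9.6 kcal/mol to -8.5 kcal/mol; this step, one of those counted, lies inside that span. On a further step of the class, take 9.1 kcal/mol off the value at B3LYP-D3(BJ)/def2-SVP, and the result estimates that step's reaction energy at B3LYP-D3(BJ)/def2-TZVP, usually to within 0.6 kcal/mol, as far as that span reaches from the median; what the margin covers is the shift's spread among the counted steps, not the error of either level. On this step: 30.8 kcal/mol less 9.1 kcal/mol gives 21.7 kcal/mol; the calculation at B3LYP-D3(BJ)/def2-TZVP has 22.0 kcal/mol; the difference, 0.3 kcal/mol, is inside the margin.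

How often such an estimate holds was counted on some computed cases of the class; for further cases it may hold less often.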